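Notes for later, on this cycloaddition. What the forecaster could see: the two structures, the bonds that change, the level, the medium and the question asked. What it could not see: any number from the calculation.

The step as drawn: `[CH:1]#[N+:4][CH2-:3].FC(F)[C:7]#[CH:8]>>FC(F)[C:7]1=[CH:8][CH2:3][N:4]=[CH:1]1`. As drawn, from left to right, this step is a 1,3-dipolar cycloaddition of a nitrile ylide to an alkyne. Partner A is `[CH:1]#[N+:4][CH2-:3]`, which bears C1, C3 and N4, and partner B is `[CH:8]#[C:7]C(F)F`, which bears C7 and C8.

Read the drawing before anything else. Partner A is a three-atom chain with N4 in the middle, C1 on one side and the methylene carbon C3 on the other. N4 carries the formal positive charge and C3 the formal negative charge. C1 holds one hydrogen and is triply bonded to N4. Partner B is a terminal alkyne: C8 holds the hydrogen and C7 carries the difluoromethyl group. C1-C7 and C3-C8 are the new bonds. The product ring has five members, one of them nitrogen, and it has two double bonds as drawn. C3 is its one saturated carbon.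

Now the forecaster's line of thought. The forecaster reasoned that partner A had a high-lying occupied orbital with its largest coefficient on C3, which is probably the wrong end: in a simple nitrile ylide the largest coefficient is usually on the nitrile carbon, C1. The forecaster assumed that the difluoromethyl group would lower the empty orbital of the alkyne and make C8 the more electrophilic end. C3-C8 should then be the shorter forming bond at the transition state. The forecaster judged C1 to be the less nucleophilic end, on the same probably mistaken premise about partner A, and C7 to be shielded by the difluoromethyl group, so C1-C7 should stay the longer one. The forecaster reasoned that partner A was very reactive and the alkyne activated, so the barrier above the complex should be low. The alkyne was expected to bend only slightly, and partner A was expected to need only modest bending. The forecaster concluded that the transition state should be early, with both forming bonds still long and both fragments mildly deformed.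

Now the calculation, energies to begin with. What follows is electronic energy at ωB97X-D/def2-TZVP on geometries from B3LYP-D3(BJ)/def2-SVP in the gas phase wherever nothing else is named, with each barrier counted from the complex of the two partners. The climb comes out as a barrier of 9.1 kcal/mol in electronic energy above the complex of the two partners at ωB97X-D/def2-TZVP//B3LYP-D3(BJ)/def2-SVP in the gas phase. The blind forecast of 7.0 kcal/mol for the barrier in electronic energy above the complex of the two partners at ωB97X-D/def2-TZVP//B3LYP-D3(BJ)/def2-SVP in the gas phase came out 2.1 kcal/mol too low. The whole step carries a reaction energy of -96.1 kcal/mol in electronic energy between the minima at the two ends of the path at ωB97X-D/def2-TZVP//B3LYP-D3(BJ)/def2-SVP in the gas phase.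

Next, the geometry of the saddle point, one forming bond at a time. The optimised structure has a C1-C7 distance of 2.43 Å at the transition state. The forecast of 2.60 Å for C1-C7 came out 0.17 Å too long. Now the other forming bond. The same structure has a C3-C8 distance of 2.52 Å. The forecast of 2.20 Å for C3-C8 came out 0.32 Å too short. Side by side, C3-C8 at the transition state, 2.52 Å, is longer than C1-C7, 2.43 Å. For scale, the product end of the path carries a C1-C7 distance of 1.48 Å at the product end of the path and a C3-C8 distance of 1.50 Å.

Orbitals of the two partners next. Partner A has the HOMO of partner A at -5.8 eV at B3LYP-D3(BJ)/def2-SVP and the LUMO of partner A at -0.5 eV at B3LYP-D3(BJ)/def2-SVP. Partner B has the HOMO of partner B at -8.5 eV at B3LYP-D3(BJ)/def2-SVP and the LUMO of partner B at -0.1 eV at B3LYP-D3(BJ)/def2-SVP. Pairing them across, the gap from the HOMO of partner B to the LUMO of partner A at B3LYP-D3(BJ)/def2-SVP, 8.0 eV, is larger than the gap from the HOMO of partner A to the LUMO of partner B at B3LYP-D3(BJ)/def2-SVP, 5.7 eV.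

Then the electron count on the four reacting carbons, and a note on terms. The bond orders are of Wiberg's kind, in the IAO basis and the charges are IAO charges, at B3LYP-D3(BJ)/def2-SVP. On partner A, the calculation pairs C1 with a charge of -0.22 e at the reactant end of the path and then C1 with a charge of -0.12 e at the transition state. The other end of that chain has C3 with a charge of -0.27 e at the reactant end of the path and then C3 with a charge of -0.23 e at the transition state. On partner B, the alkyne carbons have C7 with a charge of -0.05 e at the reactant end of the path and then C7 with a charge of -0.08 e at the transition state, and C8 with a charge of -0.17 e at the reactant end of the path and then C8 with a charge of -0.22 e at the transition state.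

Last question: how far the bonds have come at the saddle point. The forming pair shows C1-C7 with a bond order of 0.19 and C3-C8 with a bond order of 0.20. Beside them stand C7-C8 with a bond order of 2.66 and N4-C3 with a bond order of 1.49. C1-C7 stands at 18% of its change in bond order, and C3-C8 stands at 19% of its change in bond order. At the transition state, C3-C8 and C1-C7 are about equally far along. On average the two forming bonds stand at 18% of their change in bond order at the transition state. The path runs in one stage. The blind forecast that the transition state would be early holds: this is an early transition state.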